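`[Pd+:1]<-1([C@H:4](C(=O)OC)[CH2:6]c2cc3c(oc(c3)Cn3cncc3)c(Cl)c2)<-[P:3](C)(CC[P:5]1(C)C)C`

Both sides of this step keep the same frame: the chelate ring through P3 and P5 on Pd1, the methyl ester on C4, and on C6 a benzofuran whose benzene ring carries a chlorine and whose furan ring carries a methylene linked to an imidazole nitrogen. Here is the step: `[Pd+:1]<-1([C@H:4](C(=O)OC)[CH2:6]c2cc3c(oc(c3)Cn3cncc3)c(Cl)c2)<-[P:3](C)(CC[P:5]1(C)C)C>>[PdH+:1]<-1<-2(<-[P:3](CC[P:5]2(C)C)(C)C)<-[CH:4](C(=O)OC)=[CH:6]1c1cc2cc(Cn3ccnc3)oc2c(Cl)c1` Note to self: keep H6, C6 and C4 in view, those are the atoms that do the work. What happens here is the loss of a beta hydrogen from a cationic palladium alkyl to the metal. At the start Pd1 carries bis(dimethylphosphino)ethane. The origin of both geometries and energies is a neural network potential, OrbMol v2. By the drawing, Pd1-H6 forms, and C6-H6 breaks; C6 joins Pd1 as part of the bound alkene. The drawing omits it, but at the start H6 and C6 are already held by Pd1, an agostic contact.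

The forecaster saw the structures, the kind of step and a remark on the starting form, and no number. It reasoned that C6-H6 already leaned into the open site on the cationic metal, so no ligand had to leave and only a short shift of H6 onto Pd1 remained, with C6 sliding toward side-on contact; the barrier ought to be small. The electron-rich chelating diphosphine looked able to push into the breaking bond, which pointed the same way, though H6 ending opposite P5 set strong donors against each other at some cost. It weighed the ester on C4, which made the new alkene a poor donor to a cation and a good acceptor from the metal, and the aryl group on C6, which offered conjugation along with bulk. Losing the agostic hold and the metal-carbon bond while gaining a hydride and a bound alkene looked like a somewhat uphill trade, with the end sitting only a little below the saddle point. An uphill step suggested a late saddle point, it concluded, with Pd1-H6 almost formed and C6-H6 well stretched, helped by the benzylic character of C6.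

Time to open the calculation and go through it line by line. OrbMol v2 approximates ωB97M-V/def2-TZVPD; a small network trained at this level on like steps corrected the electronic energies. One setup detail to keep in mind: the complex carries one positive charge, and no counterion was included. Counting starts at the first minimum, in gas-phase electronic energy, if nothing else is said. The path climbs over a barrier that comes to 4.8 kcal/mol in electronic energy. The path started from a single starting conformer. The forecast of 6.0 kcal/mol for the barrier in electronic energy came out 1.2 kcal/mol too high. The step ends 2.6 kcal/mol above its start in electronic energy. On end minus start in electronic energy the forecaster said 4.0 kcal/mol, which is 1.4 kcal/mol too high. The same saddle point carries a free energy barrier of 3.9 kcal/mol at 298 K and one atmosphere (low modes after Grimme). The thermal terms stem from the potential without the correction. In free energy at 298 K, the end minus the start is 2.4 kcal/mol. Electronic energies include no zero-point energy, and a hydrogen moves in this step. One barrier of the step, forward or back, is near the error of the method.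

Where does H6 sit at the top? C6-H6 passes from 1.20 Å at the outset to 1.72 Å at the top. On C6-H6 at the saddle the forecaster offered 1.52 Å, which is 0.20 Å too short. Pd1-H6 goes from 1.59 Å at the top to 1.58 Å at the finish. The guess for Pd1-H6 in the transition structure, 1.60 Å, was 0.01 Å too long. The angle C6-H6-Pd1 is 88° at the top and 70° at the finish. Now the carbon atoms around it. Pd1-C6 goes from 2.32 Å at the outset to 2.29 Å at the top. At the top Pd1-C4 stands at 2.15 Å; it is 2.05 Å at the outset and 2.27 Å at the finish. At the outset C4-C6 is 1.49 Å, at the top 1.41 Å, at the finish 1.37 Å. Then the phosphorus arms of the chelate. At the outset Pd1-P3 is 2.34 Å, at the top 2.27 Å, at the finish 2.23 Å. Pd1-P5 is 2.25 Å at the outset, 2.32 Å at the top and 2.35 Å at the finish. At the start C4 stands across Pd1 from P3, at the end the former H6 from P5; forms with the ligands rearranged were left out. At the end the two groups on the bound alkene stand on opposite sides of the double bond.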